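On seeing the structures, the forecaster reasoned that the benzene ring of the indole would bear the cost of this step. As drawn, the reaction is `C[C@]1(C(=O)N[C@@H](C(N[C@@H](CO)C(O)=O)=O)C)COC(c2cn(c3c2[c:9]([cH:7][c:10](Cl)c3)[O:5][CH2:8][CH:6]=[CH2:1])C)=N1>>OC[C@@H](C(O)=O)NC(=O)[C@@H](C)NC(=O)[C@]1(C)N=C(OC1)c1c2c(C=[C:10]([C@H:7]([C:9]2=[O:5])[CH2:1][CH:6]=[CH2:8])Cl)n(c1)C`. In kind, the step is the Claisen rearrangement of an allyl aryl ether.

In the reactant, O5 joins ring carbon C9 to the allyl chain through C8, and the chain ends in the double bond between C6 and C1. C7 is the ring carbon next to C9 and carries a hydrogen, while C10 on its other side carries the chlorine. In the product, C1-C7 forms and C8-O5 breaks, so the allyl group now stands on C7 beside its hydrogen. O5-C9 rises to a double bond, which makes C9 a ketone carbon. C6-C8 turns into a double bond, and C1-C6 falls to a single bond. The oxazoline ring and the peptide tail are drawn alike on both sides.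

The forecaster reasoned that the benzene ring would give up its delocalisation, and that this would make the step costly. It reasoned that the pyrrole ring would keep its own conjugation, so the loss should be less severe than in a plain phenyl ether. The fused nitrogen ring was thought to donate electrons into the carbocycle. The forecaster judged that this should ease the barrier only slightly. The forecaster pictured a transition state with bond breaking somewhat ahead of bond making. It expected the forming bond to be slightly longer than the breaking bond at that point.

What is the barrier, and how long are those two bonds? Both geometries and energies come from OrbMol v2 (a neural network potential). The zero is the starting minimum, with gas-phase electronic energy. The step as drawn has a reaction energy that comes to -2.6 kcal/mol between the minima at either end. For the saddle point, the computation yields a barrier that comes to 32.1 kcal/mol. The blind guess of 35.0 kcal/mol for the barrier lies 2.9 kcal/mol over the calculated value. One starting conformer lies behind the barrier.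

The bond that forms comes with C1-C7 of length 1.56 Å at the end of the path and a C1-C7 distance of 2.22 Å at the saddle point. The forecast of 2.30 Å for C1-C7 is 0.08 Å longer than the calculated value.

The remaining bonds need a measure of their own. GFN2-xTB yielded the bond orders, of Wiberg's kind. For the bond that forms and the bond that breaks, the saddle point shows a C1-C7 bond order of 0.31 at the transition state and a C8-O5 bond order of 0.35. Around C9 and C7, the computed structure has a C9-C7 bond order of 1.23, a C7-C10 bond order of 1.23 and an O5-C9 bond order of 1.40. The allyl chain contributes a C6-C8 bond order of 1.44 and a C1-C6 bond order of 1.50.

The carbon-oxygen bond that breaks comes last, with C8-O5 measuring 1.44 Å at the reactant end of the path and a C8-O5 distance of 2.03 Å at the saddle point. The forecast of 2.20 Å for C8-O5 is 0.17 Å longer than the calculated value. The potential aims to copy ωB97M-V in def2-TZVPD. The energy of the saddle point was lowered by three tenths of a kcal/mol, a correction fitted to DFT on like steps.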